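How high is the barrier in `CCC/[N:6]=[C:1](\CC)[N:7](C)[C:5](C)=O>>CCC[N:6](/[C:1](CC)=[N:7]/C)[C:5](C)=O`, and what does its transition state look like?

Start with what the forecaster could see, and what it could not: it saw the structures, the bonds that change, the level and the medium, and it saw no number from the calculation. As drawn, from left to right, this step is a 1,3-shift of an acyl group between the two nitrogens of an amidine.

Read the drawing with me. In the reactant, C5 is the carbonyl carbon of the acetyl group and is bonded to N7, which also carries a methyl group. C1 carries an ethyl group and is double-bonded to N6, and N6 carries the propyl chain. In the product, the acetyl group sits on N6 and the methyl-bearing N7 is double-bonded to C1. So C5-N6 forms and C5-N7 breaks, while C1-N6 drops to a single bond and N7-C1 rises to a double bond.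

Now to the forecaster's reasoning. The forecaster reasoned that the lone pair on N6 would attack the carbonyl carbon C5. It pictured a cyclic arrangement of C1, N6, C5 and N7 at the saddle point, with C5 roughly tetrahedral and partly bonded to both nitrogens. The forecaster judged the bond that forms and the bond that breaks to be of the same kind, and it concluded that the transition state should be nearly symmetric. The forecaster expected both bonds to be stretched at that point, with C5-N6 slightly longer than C5-N7. The forecaster concluded that the transition state should be central, midway between reactant and product. The forecaster argued that the cyclic arrangement would cost energy, and it reasoned that C5 would give up its carbonyl conjugation with N7 as it pyramidalized. The forecaster judged the barrier from those two costs.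

Now the calculation, one item at a time, beginning with the bond that breaks. In the reactant the calculation has C5-N7 at 1.40 Å at the reactant end of the path. The optimised saddle point has C5-N7 at 1.70 Å at the transition state. The forecast of 1.88 Å for C5-N7 is 0.18 Å longer than the calculated value.

The new bond is next. On the product side the computed structure has C5-N6 at 1.40 Å at the product end of the path. The saddle point has C5-N6 at 1.72 Å at the transition state. The forecast of 1.92 Å for C5-N6 is 0.20 Å longer than the calculated value.

Next we need a measure for the bonding itself. The charges are IAO charges and the bond orders are of Wiberg's kind, in the IAO basis, at B3LYP-D3(BJ)/def2-SVP. On that scale the saddle point shows a bond order of 0.59 for C5-N6 at the transition state and a bond order of 0.60 for C5-N7. C5-N6 has covered 52% of the way to its product bond order, and C5-N7 has covered 47% of the way to its product bond order. The two forming and breaking bonds have made 49% of their change in bond order on average. The blind forecast that the transition state would be central holds: this is a central transition state. The structure also has a synchronicity of 0.95 at the transition state, and at the transition state, C5-N6 and C5-N7 are about equally far along.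

What of the amidine core, the bonds between the nitrogens and C1? There the saddle point shows a bond order of 1.41 for N7-C1 at the transition state and a bond order of 1.43 for C1-N6.

Charges can be read atom by atom along the path. The path opens with a charge of -0.32 e on N6 at the reactant end of the path and reaches a charge of -0.24 e on N6 at the transition state. On the other nitrogen it opens with a charge of -0.18 e on N7 at the reactant end of the path and reaches a charge of -0.23 e on N7 at the transition state. The acetyl carbon opens with a charge of 0.43 e on C5 at the reactant end of the path and reaches a charge of 0.45 e on C5 at the transition state.

What does the motion over the saddle look like? The optimised structure has a single imaginary frequency of 261i cm-1. Of the stretching of the two forming and breaking bonds in the imaginary mode, C5-N6 makes up 52%, and of the stretching of the two forming and breaking bonds in the imaginary mode, C5-N7 makes up 48%.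

That leaves the height of the climb, the question you asked first. Unless something else is named, an energy here is a free energy (harmonic, 1 M) at ωB97M-V/def2-TZVP on geometries from B3LYP-D3(BJ)/def2-SVP in the gas phase and a barrier is counted from the minimum at the reactant end of the path. In the calculation, the barrier in free energy (harmonic, 1 M) above the minimum at the reactant end of the path in the gas phase, always with the saddle point and the minima on both sides as optimised at B3LYP-D3(BJ)/def2-SVP, comes to 28.0 kcal/mol at B3LYP-D3(BJ)/def2-SVP, 30.7 kcal/mol at M06-2X/6-311+G(d,p), 28.0 kcal/mol at ωB97X-D/6-311+G(d,p), 27.3 kcal/mol at ωB97X-D/def2-SVP and 29.3 kcal/mol at ωB97M-V/def2-TZVP. The blind forecast of 30.0 kcal/mol for the barrier in free energy (harmonic, 1 M) above the minimum at the reactant end of the path at ωB97M-V/def2-TZVP//B3LYP-D3(BJ)/def2-SVP in the gas phase lies 0.7 kcal/mol over the calculated value and counts as a hit.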